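How does this azide join this alkyne to make a triazole ring, and what does the path look like on the way?

Let us start at the reactant end and simply read the two molecules. The azide `[N-]=[N+]=Nc1c(F)c(F)c(F)c(F)c1F` carries a chain of three nitrogens on a pentafluorophenyl ring. With labels it is `Fc1c(F)c(F)c([N:2]=[N+:7]=[N-:4])c(F)c1F`: N2 is bonded to the ring carbon, N7 in the middle has the formal positive charge, and N4 at the end has the formal negative charge. The alkyne `FC(F)(F)[C:8]#[CH:3]` has a carbon-carbon triple bond, C8-C3, with the trifluoromethyl group on C8 and a hydrogen on C3.

The product `Fc1c(F)c(F)c(-[n:2]2[n:7][n:4][cH:3][c:8]2C(F)(F)F)c(F)c1F` holds a five-membered ring. Walk round it and you meet N2, N7, N4, C3 and C8, with the pentafluorophenyl ring still on N2 and the trifluoromethyl group still on C8. Two bonds must form to close it: N2-C8 and N4-C3. The links N7-N4 and C8-C3 stay in place as ring bonds, each with a bond order that goes down along the way, and N2-N7, drawn double in the azide, becomes a formally single ring bond. For all that comes, bond orders are Wiberg bond orders in the IAO basis.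

That leaves two things open. Where on the path does the transition state lie? And do N2-C8 and N4-C3 change together or one after the other?

To follow the energy we need a convention: unless something else is named, an energy here is an electronic energy at B3LYP-D3(BJ)/def2-SVP in the gas phase, and a barrier is counted from the complex of the two partners. Begin near the reactant end, with the two pairs of atoms that must bond, and see how far apart they stand. 4% into the stretch of the path in which the bonds change, the electronic energy at B3LYP-D3(BJ)/def2-SVP in the gas phase stands at 11.7 kcal/mol above the complex of the two partners; N2-C8 is 2.46 Å long (bond order 0.07), N4-C3 is 2.48 Å long (0.08).

Next, move on to the top of the climb. How high is it, and where does it lie? The step has a 17.7 kcal/mol barrier in electronic energy above the complex of the two partners at B3LYP-D3(BJ)/def2-SVP in the gas phase. Beside it, the calculation sets a 21.1 kcal/mol barrier in electronic energy above the complex of the two partners at ωB97M-V/def2-TZVP//B3LYP-D3(BJ)/def2-SVP in the gas phase. The transition state lies at 32% of the stretch of the path in which the bonds change, and judged by how far the bond changes have come, the transition state is early.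

Now take the two new bonds side by side at that saddle point. At the transition state, N4-C3 and N2-C8 are about equally far along. Then follow each new bond along the path on its own. N4-C3 is half changed at 52% of the stretch of the path in which the bonds change, and N2-C8 is half changed at 59% of that stretch. As for the overall shape, along the path the bonds change in one stage.

Finally, look at the same two bonds close to the product end, where the ring of the triazole is taking its drawn form. 96% into the stretch of the path in which the bonds change, the electronic energy at B3LYP-D3(BJ)/def2-SVP in the gas phase stands at 44.8 kcal/mol below the complex of the two partners; N2-C8 is 1.49 Å long (bond order 1.11), N4-C3 is 1.39 Å long (1.27).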